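What could the forecaster see? I list it. The two reactants, `[CH2:1]=[CH2:7]` and `C[NH:5][C:4](=O)C#N`. The product, `C[NH:5][CH2:7][CH2:1][C:4](=O)C#N`. The bonds that change. The method and the medium. What it lacked was every number of the calculation.

I read the structures myself. In the amide reactant N5 is bonded to C4. C4 also bears the carbonyl oxygen and the cyano group. N5 bears a methyl group and a hydrogen. In the product the two carbons of the alkene sit between N5 and C4. So C1-C4 forms. C7-N5 forms. N5-C4 breaks. C7-C1 drops to a single bond. The four reacting atoms make a ring of four at the saddle point.

Now the forecaster's reasoning. The forecaster pictured one pi bond and one sigma bond exchanged for two sigma bonds in a single motion. It reasoned that orbital overlap in such a four-membered ring would be poor. It thought that lone-pair donation from nitrogen into the carbonyl group should stabilise the bond to be cleaved. The forecaster concluded that both points should push the barrier up. It expected only limited help from the cyano group and the carbonyl oxygen, which it thought would make the acyl carbon electrophilic. The forecaster judged that the plain alkene would bring no activation of its own. On position, the forecaster argued that an energy release should speak against a late transition state. It also argued that the penalty of the four-centre geometry should demand a good deal of bond change before the new bonds pay back. The forecaster inferred from these two pulls that the transition state would be central. It expected the breaking bond to be clearly stretched there, and it expected the forming carbon-nitrogen bond to be long.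

I commit to that retelling and turn to the calculation.

The RGD1 data set gives the saddle point and the energies: electronic energies at B3LYP-D3/TZVP in the gas phase, each side as the set optimised it, each molecule on its own. Ours, on the set's geometries, are the bond orders (Wiberg, IAO basis) and the IAO charges, at B3LYP-D3(BJ)/def2-SVP. The set assigned the saddle point to this reaction with a trained classifier, and it reports no path followed from it at a DFT level.

Geometry comes before energy. The saddle point shows C1-C4 at 2.00 Å and C7-N5 at 2.01 Å and N5-C4 at 1.54 Å at the transition state. I ask what the bond orders say of the two new bonds: the bond order of C1-C4 at the transition state, 0.43, and that of C7-N5, 0.43, are about the same. The amide bond keeps a bond order of 0.83 for N5-C4 at the transition state, and the alkene bond has a bond order of 1.33 for C7-C1. On how far the changes have come: the three forming and breaking bonds have made 41% of their change in bond order on average.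

Now the energies. The calculation gives a 53.4 kcal/mol barrier above the separate reactants. For the balance of the two sides it gives a -3.4 kcal/mol reaction energy. For the way back it gives a 56.7 kcal/mol reverse barrier above the product.

I go item by item. On the barrier: the blind forecast of 55.0 kcal/mol for the barrier lies 1.6 kcal/mol over the calculated value and counts as a hit. On the position: the blind forecast that the transition state would be central holds: the transition state is central. On the new bond to nitrogen: the blind forecast of 2.05 Å for C7-N5 at the transition state is 0.04 Å longer than the calculated value and counts as a hit. On the amide bond: the forecast of 1.95 Å for N5-C4 is 0.41 Å longer than the calculated value.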